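What barrier and what transition state belong to the rearrangement `C=[C:8]1CN[C:2](O)([CH3:9])[O:3]1>>C=[C:8](CN[C:2](O)=[O:3])[CH3:9]`?

The forecaster thought of a ring opening coupled to a shift of the methyl group C9 from C2 to C8. The drawing supports a plain reading of the atoms. The reactant is a five-membered ring of C8, a methylene carbon, the nitrogen, C2 and O3. C2 carries a hydroxyl group and the methyl group C9 besides its two ring bonds, and C8 carries an exocyclic methylene group. In the product the ring is open: C9-C8 forms, C9-C2 breaks, C8-O3 breaks and C2-O3 rises to a double bond. The exocyclic double bond stays at C8, the hydroxyl group stays on C2, and the nitrogen stays joined to C2.

The forecaster reasoned that these changes would run in concert through a cyclic array of C2, O3, C8 and C9. The forecaster pictured C9 bridging C2 and C8 with the bond from C8 to O3 loosening. It argued that a shift of this kind would be intrinsically difficult. The methyl group was thought to have no lone pair or pi system to support the bridge. A four-membered array of partial bonds should be costly as well. The forecaster reasoned that the new carbon-oxygen double bond at C2 should make the step strongly downhill. The alkene at C8 was thought to accept the migrating group and to help a little. The forecaster concluded that the cost of the bridged methyl should dominate the barrier. The forecaster judged that the concerted change of three bonds should keep the transition state central. It expected a stretched C8-O3 bond that would stop short of cleavage. It expected a long forming C9-C8 bond as well.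

What does the saddle point between these two structures look like? The calculation finds a single imaginary frequency of 534i cm-1 there, and the path has a single stage.

Begin with the new bond between the methyl carbon and the alkene carbon. The path closes on C9-C8 measuring 1.50 Å at the product end of the path, and the saddle point has C9-C8 measuring 2.17 Å at the transition state. The forecast of 2.20 Å for C9-C8 came out 0.03 Å too long, which counts as a hit.

The ring bond to oxygen comes next. Its start is C8-O3 measuring 1.36 Å at the reactant end of the path, and the optimised saddle point has C8-O3 measuring 1.49 Å at the transition state. The forecast of 1.90 Å for C8-O3 came out 0.41 Å too long.

The third bond is the one that the methyl group leaves. The structures give C9-C2 measuring 1.53 Å at the reactant end of the path and then C9-C2 measuring 2.55 Å at the transition state. C9-C2 at the transition state, 2.55 Å, is longer than C9-C8, 2.17 Å.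

The next measure is electronic, and by bond order is meant the Wiberg bond order in the IAO basis, by charge the IAO charge, at B3LYP-D3(BJ)/def2-SVP. The saddle point has a bond order of 0.40 for C9-C8 at the transition state and a bond order of 0.12 for C9-C2. Beside these stand a bond order of 0.79 for C8-O3 and a bond order of 1.18 for C2-O3. The bond order of C8-O3 at the transition state, 0.79, is larger than that of C9-C2, 0.12. Counted as progress, C9-C8 has covered 39% of the way to its product bond order at the transition state, C9-C2 has covered 88% of the way to its product bond order and C8-O3 has covered 25% of the way to its product bond order. The three forming and breaking bonds have made 50% of their change in bond order on average. On the position of the transition state, the blind forecast that the transition state would be central holds: the transition state is central. Along the path C9-C8 lags behind C9-C2, and along the path C8-O3 lags behind C9-C2. The motion across the saddle point has its own division: C9-C8 makes up 55% of the stretching of the three forming and breaking bonds in the imaginary mode, C9-C2 makes up 35% of the stretching of the three forming and breaking bonds in the imaginary mode and C8-O3 makes up 11% of the stretching of the three forming and breaking bonds in the imaginary mode.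

Where does the charge go? The migrating carbon runs from -0.42 e on C9 at the reactant end of the path to -0.69 e on C9 at the transition state. The carbon that it leaves runs from 0.50 e on C2 at the reactant end of the path to 0.60 e on C2 at the transition state.

What remains is the energy of the step. For all of it, the level is ωB97M-V/def2-TZVP//B3LYP-D3(BJ)/def2-SVP in the gas phase and the energies are given in electronic energy, unless something else is named; a barrier is counted from the minimum at the reactant end of the path. Between the two ends stands a reaction energy of -23.8 kcal/mol in electronic energy between the minima at the two ends of the path at ωB97M-V/def2-TZVP//B3LYP-D3(BJ)/def2-SVP in the gas phase.

How high is the saddle point? The barrier in electronic energy above the minimum at the reactant end of the path in the gas phase, always with the saddle point and the minima on both sides as optimised at B3LYP-D3(BJ)/def2-SVP, comes to 89.1 kcal/mol at B3LYP-D3(BJ)/def2-SVP, 94.1 kcal/mol at M06-2X/def2-TZVP and 93.0 kcal/mol at ωB97M-V/def2-TZVP. The blind forecast of 55.0 kcal/mol for the barrier in electronic energy above the minimum at the reactant end of the path at ωB97M-V/def2-TZVP//B3LYP-D3(BJ)/def2-SVP in the gas phase came out 38.0 kcal/mol too low.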